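What can be taken from the drawing alone? The drawing is `CO[C:2]1=[N:9][C@H:8](C2OCCO2)[CH2:6]1>>CO[C:2](/[N:9]=[CH:8]/C1OCCO1)=[CH2:6]`. On the left stands a four-membered ring of C2, N9, C8 and C6. C2 carries a methoxy group and has a double bond to N9. C8 carries one hydrogen and a five-membered dioxolane ring, joined through the ring carbon that lies between the two oxygens, and C8 is drawn as a stereocentre. C6 is a methylene group between C2 and C8, with no substituent of its own.

On the right the four-membered ring is gone. C6-C8 breaks. C6-C2 rises to a double bond, with C6 now a methylene end. N9-C8 rises to a double bond, and C8 is no longer a stereocentre. C2-N9 drops to a single bond. The methoxy group and the dioxolane ring stay on their carbons, so the open chain runs from C6 through C2 and N9 to C8.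

The step drawn here, read from left to right, is a four-electron ring opening of a 1-azetine.

A careful reader now has to ask what the drawing leaves open. It tells which atoms are joined, and it carries no energy. How many stages does the path have? How high is its barrier? Where on the path does the transition state lie? And where do the two ends of the path stand relative to each other? Each of these needs a number, and each number needs a stated footing.

The level is B3LYP-D3(BJ)/def2-SVP in the gas phase and the energies are given in electronic energy, unless something else is named; a barrier is counted from the minimum at the reactant end of the path. For the bonds, the charges are IAO charges and the bond orders are of Wiberg's kind, in the IAO basis.

The shape of the path comes ahead of any single point on it. The path has a single stage.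

The carbon-carbon bond of the ring is the one to check on the climb, as it is the bond that has to break. Look at C6-C8 here: 24% into the stretch of the path in which the bonds change, the electronic energy at B3LYP-D3(BJ)/def2-SVP in the gas phase stands at 31.7 kcal/mol above the minimum at the reactant end of the path; C6-C8 is 2.00 Å long (bond order 0.78).

Next, the top of the climb: where is it? The transition state lies at 42% of the stretch of the path in which the bonds change. How should that place be judged? Judged by how far the bond changes have come, the transition state is central.

How high is that saddle point? The calculation gives a barrier of 36.9 kcal/mol in electronic energy above the minimum at the reactant end of the path at B3LYP-D3(BJ)/def2-SVP in the gas phase. Beside it stands a barrier of 40.9 kcal/mol in electronic energy above the minimum at the reactant end of the path at ωB97M-V/def2-TZVP//B3LYP-D3(BJ)/def2-SVP in the gas phase.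

And how far along is the breaking bond, measured on the same stretch? C6-C8 is half changed at 44% of the stretch of the path in which the bonds change.

On the far side of the saddle point, the same two carbons are again the atoms to inspect. Look at them once more: 96% into the stretch of the path in which the bonds change, the electronic energy at B3LYP-D3(BJ)/def2-SVP in the gas phase stands at 20.3 kcal/mol above the minimum at the reactant end of the path; C6-C8 is 2.61 Å long (bond order 0.13).

The point at 96% of that stretch is not the path's end: its energy stands 13.8 kcal/mol above the minimum at the product end of the path. The calculation finds a reaction energy in electronic energy between the minima at the two ends of the path at B3LYP-D3(BJ)/def2-SVP in the gas phase that comes to 6.5 kcal/mol.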